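Student: how high is the barrier for closing `C=[C:6]=[N:1]/[CH:5]=[CH:4]\O` to `C=C1N=CC1O`, and what does the transition state look like?

A forecaster who saw only the two structures would first have thought of a ring closure at the ends of a four-atom chain. The chain runs C6, N1, C5, C4, and its two ends join. That much can be read from the drawing: C4-C6 forms, the product holds a four-membered ring, C4 carries the hydroxyl group, and C6 keeps its methylene end outside the ring.

From there the forecaster reasoned about what would help and what would hinder. It reasoned, mistakenly, that the hydroxyl group should make C4 rich in electrons, when that group in fact enriches the far carbon of the double bond, C5. It thought that C6 would be the site of the cumulene that accepts electrons. The forecaster argued that this supposed pairing should bring the barrier down. Against that, the forecaster judged that the small ring with its two double bonds would be costly to build, and that the cumulene would have to bend at C6 while the chain twists. The forecaster weighed the two sides and expected a barrier of middling height. It reasoned that a closure to so costly a ring should be an energetically unfavourable one, and that the transition state should therefore come late, close to the ring in appearance. On the same grounds the forecaster expected the new bond to be already rather short at that point.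

Now to the calculation, beginning with the geometry. The reacting atoms form a ring of four atoms at the saddle point, and the vibrational analysis there shows a single imaginary frequency of 742i cm-1. The optimised saddle point has C4-C6 at 2.11 Å at the transition state, against C4-C6 at 1.54 Å at the product end of the path. On that distance, the blind forecast of 2.05 Å for C4-C6 at the transition state came out 0.06 Å too short, which counts as a hit.

How far has the bonding come? A convention is needed for this question: bond orders are Wiberg bond orders in the IAO basis and charges are IAO charges, at B3LYP-D3(BJ)/def2-SVP. The new contact carries a bond order of 0.48 for C4-C6 at the transition state, and C4-C6 stands at 46% of its change in bond order. Around the ring, the other three links show a bond order of 1.29 for C4-C5, a bond order of 1.46 for C5-N1 and a bond order of 1.45 for N1-C6. As for the course of the path, the path has a single stage. Concerning the place of the saddle point along it, the blind forecast that the transition state would be late does not hold: this is a central transition state.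

That leaves your first question, the height. One more convention: energies are given in electronic energy at ωB97M-V/def2-TZVP//B3LYP-D3(BJ)/def2-SVP in the gas phase, unless something else is named, and a barrier is counted from the minimum at the reactant end of the path. From ring-open minimum to ring-closed minimum the calculation finds a reaction energy in electronic energy between the minima at the two ends of the path at ωB97M-V/def2-TZVP//B3LYP-D3(BJ)/def2-SVP in the gas phase that comes to 5.6 kcal/mol. The climb to the saddle point comes out as a 53.5 kcal/mol barrier in electronic energy above the minimum at the reactant end of the path at ωB97M-V/def2-TZVP//B3LYP-D3(BJ)/def2-SVP in the gas phase. The blind forecast of 27.0 kcal/mol for the barrier in electronic energy above the minimum at the reactant end of the path at ωB97M-V/def2-TZVP//B3LYP-D3(BJ)/def2-SVP in the gas phase came out 26.5 kcal/mol too low.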